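Start with what sits around the reacting atoms in `Oc1ccc([C:6]([S:8][CH2:3][CH:2]=[CH2:1])=[CH2:7])cc1`. S8 is the hinge: on one side it holds the allyl group, C3 as a methylene, then C2 and the terminal methylene C1. On the other side it is bonded to C6, which carries the terminal methylene C7 through a double bond and also the para-hydroxyphenyl ring. The hydroxyl group lies across that ring from C6 and is bonded to none of the reacting atoms. The product is `Oc1ccc([C:6](=[S:8])[CH2:7][CH2:1][CH:2]=[CH2:3])cc1`.

Comparing the two drawings tells which bonds must change. C7-C1 forms, joining the two methylene ends. S8-C3 breaks, which frees the allyl group from sulfur. C6-S8 rises to a double bond, leaving a thiocarbonyl group next to the aryl ring. C3-C2 rises to a double bond, while C7-C6 drops to a single bond and C2-C1 drops to a single bond. At the saddle point the reacting atoms form a ring of six atoms, in a chair shape. The saddle point and the minima on both sides of it were optimised at B3LYP-D3(BJ)/def2-SVP in the gas phase; all the other levels are single points on those structures.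

A barrier quoted for a step like this always belongs to some level. How many kilocalories does the number differ by when the level is changed? Which way does each change go? A word on conventions comes before any energy: what follows is electronic energy at B3LYP-D3(BJ)/def2-SVP in the gas phase wherever nothing else is named, with each barrier counted from the reactant at its lowest located minimum.

The shifts come before the barriers. For the dispersion-free variant in the Pople basis, going from B3LYP-D3(BJ)/def2-SVP to B3LYP/6-31G(d)//B3LYP-D3(BJ)/def2-SVP, in electronic energy in the gas phase, moves the barrier, counted from the reactant at its lowest located minimum, by 0.4 kcal/mol, which counts as about the same. With the dispersion term kept, going from B3LYP-D3(BJ)/def2-SVP to B3LYP-D3(BJ)/6-31G(d)//B3LYP-D3(BJ)/def2-SVP, in electronic energy in the gas phase, moves the barrier, counted from the reactant at its lowest located minimum, by 0.6 kcal/mol, which counts as about the same. Next in line, going from B3LYP-D3(BJ)/def2-SVP to M06-2X/6-311+G(d,p)//B3LYP-D3(BJ)/def2-SVP, in electronic energy in the gas phase, raises the barrier, counted from the reactant at its lowest located minimum, by 4.1 kcal/mol. Finally, going from B3LYP-D3(BJ)/def2-SVP to ωB97X-D/6-311+G(d,p)//B3LYP-D3(BJ)/def2-SVP, in electronic energy in the gas phase, raises the barrier, counted from the reactant at its lowest located minimum, by 6.4 kcal/mol.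

Now the barriers themselves, in the same order of levels. The geometry's own level yields an 18.9 kcal/mol barrier in electronic energy above the reactant at its lowest located minimum at B3LYP-D3(BJ)/def2-SVP in the gas phase. The calculation then gives a 19.3 kcal/mol barrier in electronic energy above the reactant at its lowest located minimum at B3LYP/6-31G(d)//B3LYP-D3(BJ)/def2-SVP in the gas phase. After that comes an 18.3 kcal/mol barrier in electronic energy above the reactant at its lowest located minimum at B3LYP-D3(BJ)/6-31G(d)//B3LYP-D3(BJ)/def2-SVP in the gas phase. The fourth entry is a 22.9 kcal/mol barrier in electronic energy above the reactant at its lowest located minimum at M06-2X/6-311+G(d,p)//B3LYP-D3(BJ)/def2-SVP in the gas phase. The fifth entry is a 25.2 kcal/mol barrier in electronic energy above the reactant at its lowest located minimum at ωB97X-D/6-311+G(d,p)//B3LYP-D3(BJ)/def2-SVP in the gas phase.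

What does the rearrangement return once the thiocarbonyl compound is made? The computed answer at the geometry's own level is a -6.8 kcal/mol reaction energy in electronic energy between the separate, relaxed molecules of the two sides at B3LYP-D3(BJ)/def2-SVP in the gas phase. The single points bring a -8.8 kcal/mol reaction energy in electronic energy between the separate, relaxed molecules of the two sides at B3LYP/6-31G(d)//B3LYP-D3(BJ)/def2-SVP in the gas phase and a -7.6 kcal/mol reaction energy in electronic energy between the separate, relaxed molecules of the two sides at B3LYP-D3(BJ)/6-31G(d)//B3LYP-D3(BJ)/def2-SVP in the gas phase. The remaining two levels supply a -4.4 kcal/mol reaction energy in electronic energy between the separate, relaxed molecules of the two sides at M06-2X/6-311+G(d,p)//B3LYP-D3(BJ)/def2-SVP in the gas phase and a -5.9 kcal/mol reaction energy in electronic energy between the separate, relaxed molecules of the two sides at ωB97X-D/6-311+G(d,p)//B3LYP-D3(BJ)/def2-SVP in the gas phase.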